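At the reactant end of the path, before any bond has started to change, the molecule is a carbamate, `CC(C)O[C:6](=[O:1])[N:5](C)[SiH3:8]`. The step as drawn leads to `CC(C)O/[C:6]([O:1][SiH3:8])=[N:5]\C`. The step drawn here, read from left to right, is a 1,3-shift of a silyl group from nitrogen to oxygen.

In the reactant, N5 has three neighbours: the silicon atom Si8, the carbon of a methyl group, and the carbonyl carbon C6. C6 is joined to N5, to the carbonyl oxygen O1 by a double bond, and to the oxygen of an isopropoxy group. Si8 carries three hydrogen atoms, and N5 is its fourth neighbour. O1 has C6 as its one bonded neighbour, and Si8 and O1 are not bonded to each other. The chain that links them runs from Si8 through N5 and C6 to O1, so the silyl group moves between the two ends of this chain.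

Four bonds change in the step, and all four lie among these four atoms. Si8-N5 breaks. Si8-O1 forms. N5-C6 rises to a double bond. C6-O1 drops to a single bond. One bond therefore forms, one breaks, and two change their order.

The groups around the reacting atoms stay in place as drawn. In the product, O1 is joined to C6 and to Si8, and the silicon atom still carries its three hydrogen atoms. N5 has C6 and the methyl group as its neighbours, and the silicon atom is gone from it. C6 keeps the oxygen of the isopropoxy group and now bears three heteroatoms: O1, N5 and that oxygen. The carbonyl group of the reactant has no counterpart in the product. Neither structure carries a formal charge, and the two are isomers, with the same atoms joined in a different way.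

Between these two structures lies a single saddle point. Where along the path does it stand, and where does this step stand among steps of its class?

At B3LYP-D3(BJ)/def2-SVP in the gas phase: electronic energies, counted from the minimum at the reactant end of the path; a bond's progress is the share made of its change in Wiberg bond order between the path's two ends. 19.2 kcal/mol is the barrier, +13.2 kcal/mol the reaction energy. The saddle point in numbers: Si8-O1 1.92 Å (bond order 0.45) and Si8-N5 2.02 Å (bond order 0.45). There the two forming and breaking bonds have come 55% of their way on the mean; in its class, 46 steps computed alike, the median is 51% and eight of ten lie between 48% and 55%: this step lies at the upper edge of that span. Up to a reaction energy of +9.2 kcal/mol, their median, these steps make up the less uphill half, with saddle points at a median of 49%; the other half at 53%: in this class the bonds have come less far at the saddle points of the less uphill steps; this step is of the more uphill half. Three classes, computed alike and ordered by their median reaction energies, each with that median and, behind it, the median of how far the bonds have come at its saddle points: 57 steps of the kind a 1,3-dipolar cycloaddition of an azomethine imine to an alkyne: -58.7 kcal/mol, 24%; 162 steps of the kind a [3,3]-sigmatropic rearrangement of an allylic cyanate or thiocyanate to an isocyanate or isothiocyanate: -29.8 kcal/mol, 38%; this step's own class, 46 steps: +9.2 kcal/mol, 51%.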